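`COC(OC)c1cc(C)[n:4][c:9]([N:8]=[N+:5]=[N-:3])c1`

Which bonds have to be made and broken, N4-N3 among them, in `COC(OC)c1cc(C)[n:4][c:9]([N:8]=[N+:5]=[N-:3])c1>>COC(OC)c1cc(C)[n:4]2[c:9](c1)[n:8][n:5][n:3]2`? As drawn, N4-N3 forms between the ring nitrogen N4 and the end nitrogen N3 of the chain N8, N5, N3, and no bond breaks. The product holds a new five-membered ring of four nitrogens and one carbon. As drawn, from left to right, this step is an azide-tetrazole ring closure.

What has to be known about the structures behind the numbers? The saddle point and the minima on both sides were optimised at B3LYP-D3(BJ)/def2-SVP, in gas phase, and every other level named here is a single point on those structures. Two questions stay open: how high is the barrier, and where does the product lie against the reactant? A sceptic adds a third: how far does each answer differ from level to level?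

For the energies, unless the sentence names something else, read every energy as electronic energy at B3LYP-D3(BJ)/def2-SVP in the gas phase and every barrier as measured from the reactant at its lowest located minimum. The first answer to the opening question is a barrier of 19.7 kcal/mol above the reactant at its lowest located minimum, in electronic energy at B3LYP-D3(BJ)/def2-SVP in the gas phase. Beside it stands a reaction energy that comes to -0.9 kcal/mol between the reactant and the product, each at its lowest located minimum, in electronic energy at B3LYP-D3(BJ)/def2-SVP in the gas phase.

What does B3LYP/def2-SVP give on the same structures? The calculation has a barrier of 20.5 kcal/mol above the reactant at its lowest located minimum, in electronic energy at B3LYP/def2-SVP//B3LYP-D3(BJ)/def2-SVP in the gas phase. For the two ends it brings a reaction energy that comes to 0.2 kcal/mol between the reactant and the product, each at its lowest located minimum, in electronic energy at B3LYP/def2-SVP//B3LYP-D3(BJ)/def2-SVP in the gas phase. Set against B3LYP-D3(BJ)/def2-SVP, B3LYP/def2-SVP//B3LYP-D3(BJ)/def2-SVP moves the barrier, counted from the reactant at its lowest located minimum, by 0.8 kcal/mol: the two values count as about the same; both barriers are in electronic energy in the gas phase.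

A different functional with the same basis set needs its own check. What does ωB97X-D/def2-SVP say? Its answer is a barrier of 21.1 kcal/mol above the reactant at its lowest located minimum, in electronic energy at ωB97X-D/def2-SVP//B3LYP-D3(BJ)/def2-SVP in the gas phase. The product side comes with a reaction energy that comes to -4.9 kcal/mol between the reactant and the product, each at its lowest located minimum, in electronic energy at ωB97X-D/def2-SVP//B3LYP-D3(BJ)/def2-SVP in the gas phase. Set against B3LYP-D3(BJ)/def2-SVP, ωB97X-D/def2-SVP//B3LYP-D3(BJ)/def2-SVP raises the barrier, counted from the reactant at its lowest located minimum, by 1.4 kcal/mol; both barriers are in electronic energy in the gas phase.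

Next come the basis sets, and the question is what B3LYP-D3(BJ)/def2-TZVP gives. On those geometries the calculation yields a barrier of 19.8 kcal/mol above the reactant at its lowest located minimum, in electronic energy at B3LYP-D3(BJ)/def2-TZVP//B3LYP-D3(BJ)/def2-SVP in the gas phase. With it goes a reaction energy that comes to -0.3 kcal/mol between the reactant and the product, each at its lowest located minimum, in electronic energy at B3LYP-D3(BJ)/def2-TZVP//B3LYP-D3(BJ)/def2-SVP in the gas phase. Set against B3LYP-D3(BJ)/def2-SVP, B3LYP-D3(BJ)/def2-TZVP//B3LYP-D3(BJ)/def2-SVP moves the barrier, counted from the reactant at its lowest located minimum, by 0.1 kcal/mol: the two values count as about the same; both barriers are in electronic energy in the gas phase.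

And B3LYP-D3(BJ)/6-31G(d)? Here the calculation arrives at a barrier of 17.0 kcal/mol above the reactant at its lowest located minimum, in electronic energy at B3LYP-D3(BJ)/6-31G(d)//B3LYP-D3(BJ)/def2-SVP in the gas phase. For the ends it has a reaction energy that comes to -4.2 kcal/mol between the reactant and the product, each at its lowest located minimum, in electronic energy at B3LYP-D3(BJ)/6-31G(d)//B3LYP-D3(BJ)/def2-SVP in the gas phase. Set against B3LYP-D3(BJ)/def2-SVP, B3LYP-D3(BJ)/6-31G(d)//B3LYP-D3(BJ)/def2-SVP lowers the barrier, counted from the reactant at its lowest located minimum, by 2.7 kcal/mol; both barriers are in electronic energy in the gas phase.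

One level remains to be asked about, B3LYP/6-31G(d). On the same geometries the answer is a barrier of 17.8 kcal/mol above the reactant at its lowest located minimum, in electronic energy at B3LYP/6-31G(d)//B3LYP-D3(BJ)/def2-SVP in the gas phase. The two ends stand at a reaction energy that comes to -3.0 kcal/mol between the reactant and the product, each at its lowest located minimum, in electronic energy at B3LYP/6-31G(d)//B3LYP-D3(BJ)/def2-SVP in the gas phase. Set against B3LYP-D3(BJ)/def2-SVP, B3LYP/6-31G(d)//B3LYP-D3(BJ)/def2-SVP lowers the barrier, counted from the reactant at its lowest located minimum, by 1.9 kcal/mol; both barriers are in electronic energy in the gas phase.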